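Take the reaction as drawn, `Fc1cc(F)cc([C:6]([CH:1]=[C:10]=[O:8])=[O:2])c1.C[C:5]#[C:9]C>>C[c:5]1[o:2][c:6](-c2cc(F)cc(F)c2)[cH:1][c:10](=[O:8])[c:9]1C`, and look at what sits on the reacting atoms. C6 carries the oxygen O2 and a phenyl ring with two fluorine atoms. Next to it stands C1, with one hydrogen, and next to that C10, the ketene carbon, which holds O8. What about the other molecule? Each alkyne carbon, C5 and C9, bears one methyl group.

Which bonds must form? O2 has to meet C5, and C10 has to meet C9. O2-C5 and C10-C9 are the two new bonds, and with them a six-membered ring closes through O2, C6, C1, C10, C9 and C5. What else changes in the drawing? O2-C6 drops to a single bond, C6-C1 rises to a double bond, C1-C10 drops to a single bond, and C5-C9 drops from a triple to a double bond. As drawn, from left to right, this step is a [4+2] cycloaddition of an alpha-oxoketene with an alkyne to a 4H-pyran-4-one.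

The saddle point of this step and the minima on both sides were optimised at B3LYP-D3(BJ)/def2-SVP, and each other level you meet here is a single point on those geometries. What is still open? How high is the barrier, what shift does each level bring, and what reaction energy belongs to the step? Keep one convention in mind: energies are given in electronic energy at B3LYP-D3(BJ)/def2-SVP in the gas phase, unless something else is named, and a barrier is counted from the separated molecules.

Begin with the shifts. Set against B3LYP-D3(BJ)/def2-SVP, M06-2X/6-311+G(d,p)//B3LYP-D3(BJ)/def2-SVP raises the barrier, counted from the separated molecules, by 6.7 kcal/mol, both in electronic energy in the gas phase. Which level next? Same basis set, another functional: set against B3LYP-D3(BJ)/def2-SVP, ωB97X-D/6-311+G(d,p)//B3LYP-D3(BJ)/def2-SVP raises the barrier, counted from the separated molecules, by 6.5 kcal/mol, both in electronic energy in the gas phase.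

And the barriers themselves, in that same order of levels? With the saddle point and the minima on both sides kept as optimised at B3LYP-D3(BJ)/def2-SVP, the barrier in electronic energy above the separated molecules in the gas phase comes to 12.6 kcal/mol at B3LYP-D3(BJ)/def2-SVP, 19.3 kcal/mol at M06-2X/6-311+G(d,p), 11.6 kcal/mol at PBE0-D3(BJ)/def2-SVP and 19.1 kcal/mol at ωB97X-D/6-311+G(d,p).

Now the reaction energies, in the same order of levels, with the level of the geometry at the head. The calculation opens with a reaction energy of -61.4 kcal/mol in electronic energy between the separate, relaxed molecules of the two sides at B3LYP-D3(BJ)/def2-SVP in the gas phase. Next comes a reaction energy of -55.4 kcal/mol in electronic energy between the separate, relaxed molecules of the two sides at M06-2X/6-311+G(d,p)//B3LYP-D3(BJ)/def2-SVP in the gas phase. After that stands a reaction energy of -68.6 kcal/mol in electronic energy between the separate, relaxed molecules of the two sides at PBE0-D3(BJ)/def2-SVP//B3LYP-D3(BJ)/def2-SVP in the gas phase. Last comes a reaction energy of -55.7 kcal/mol in electronic energy between the separate, relaxed molecules of the two sides at ωB97X-D/6-311+G(d,p)//B3LYP-D3(BJ)/def2-SVP in the gas phase.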